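I start with what the forecaster could see. It had the two drawn molecules, the drawn product, the list of bonds that change, and the name of the method. It had no energy, no length, no charge. So I do the same and read the drawings.

Partner A is `C/[CH:3]=[CH:9]/[CH:8]=[CH:4]/Cl`, which bears C3, C4, C8 and C9, and partner B is `C[CH:7]=[O:1]`, which bears O1 and C7. Partner A is a chain of conjugated double bonds. C3 carries a methyl group. C4 carries the chlorine. Partner B is a carbonyl compound with a methyl group on C7. The product is a six-membered ring with one oxygen in it. Two bonds form. C4-C7 forms, and C3-O1 forms. In the drawing C8-C9 rises to a double bond. C4-C8 drops to a single bond, C9-C3 drops to a single bond, and C7-O1 drops to a single bond. The whole change in one line is `C/[CH:3]=[CH:9]/[CH:8]=[CH:4]/Cl.C[CH:7]=[O:1]>>C[C@@H:3]1[CH:9]=[CH:8][C@H:4](Cl)[C@H:7](C)[O:1]1`. The reacting atoms make a ring of six atoms at the saddle point, and the arrangement is endo.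

Now the forecaster's reasoning. The forecaster judged a plain carbonyl group to be a poorer partner than an activated alkene. It reasoned that the carbonyl's empty orbital would be concentrated on carbon. The forecaster thought that electrons would flow from the chain into that carbon. It expected the two new bonds to form very unevenly. The carbon-carbon contact should then be the tighter one, and the carbon-oxygen contact should be considerably longer. The forecaster argued that the methyl group on C3 would stabilise positive charge there while the oxygen would still be distant. It reasoned that no acid would help the aldehyde, and it thought the chain would push electrons only weakly. The barrier should therefore be high for a ring closure of this kind. Overall the forecaster pictured the ring as roughly midway in its making, so it expected a central transition state.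

I go to the geometry. I commit to one bond at a time. The optimised saddle point has C4-C7 at 2.05 Å at the transition state. On that carbon-carbon distance, the forecast of 2.05 Å for C4-C7 was exactly right, which counts as a hit. Next the contact to oxygen. The same structure shows C3-O1 at 2.01 Å. The forecast of 2.35 Å for C3-O1 was 0.34 Å too long.

Lengths are one thing, bonding is another. I need a convention here: charges are IAO charges and bond orders are Wiberg bond orders in the IAO basis, at B3LYP-D3(BJ)/def2-SVP. With that fixed, C4-C7 stands at 47% of its change in bond order at the transition state, and C3-O1 stands at 37% of its change in bond order. I also want one figure for both, and in the calculation the two forming bonds have made 42% of their change in bond order on average. The analysis adds a synchronicity of 0.88 at the transition state. Where does the saddle point lie along the way? The blind forecast that the transition state would be central holds: the transition state is central.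

Charge flow next. In the computed structure partner A has given up 0.18 e of charge at the transition state.

Now the height. One statement before any energy: what follows is electronic energy at ωB97M-V/def2-TZVP on geometries from B3LYP-D3(BJ)/def2-SVP in the gas phase wherever nothing else is named, with each barrier counted from the separated molecules. What does bending the partners cost, and what comes back? At the geometry's own method, the 27.6 kcal/mol of electronic energy to distort partner A, the 13.3 kcal/mol of electronic energy to distort partner B and the electronic interaction energy of -22.9 kcal/mol between them add up to the barrier of 18.0 kcal/mol in electronic energy above the separated molecules at B3LYP-D3(BJ)/def2-SVP in the gas phase. That is one method. I move on to the reference one. The climb comes out as a barrier of 23.3 kcal/mol in electronic energy above the separated molecules at ωB97M-V/def2-TZVP//B3LYP-D3(BJ)/def2-SVP in the gas phase. Against this number, the blind forecast of 27.0 kcal/mol for the barrier in electronic energy above the separated molecules at ωB97M-V/def2-TZVP//B3LYP-D3(BJ)/def2-SVP in the gas phase was 3.7 kcal/mol too high.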